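What happens to the bonds of this dihydropyranone as it gives off carbon dioxide, and what does its barrier come to?

Let us read the groups off the drawing: `COC[C@@H:6]1[CH:3]=[CH:5][CH2:8][C:9](=O)[O:4]1>>COC/[CH:6]=[CH:3]\[CH:5]=[CH2:8].O=[C:9]=[O:4]`. C6 carries one hydrogen and a methoxymethyl group, and it is bonded to the ring oxygen O4 and to the alkene carbon C3; as drawn, it is a stereocentre. C9 is the carbonyl carbon: it carries the exocyclic oxygen and stands between O4 and the methylene carbon C8. C8 has two hydrogens and is joined to C5. C3 and C5 have one hydrogen each and share the one carbon-carbon double bond of the ring. The ring is six-membered, with five carbons and one oxygen.

The step drawn here, read from left to right, is a retro-hetero-Diels-Alder loss of carbon dioxide from a 3,6-dihydro-2-pyranone to a diene.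

Two bonds of the ring break in the same step: C8-C9 and C6-O4. The ring is cut in two places, and two molecules leave it. One is made of C9 with its two oxygens. O4-C9 rises to a double bond, so C9 now bears two double bonds to oxygen and nothing else. The other molecule is the open chain of C6, C3, C5 and C8. In that chain, C3-C6 rises to a double bond, C8-C5 rises to a double bond, and C5-C3 drops to a single bond. C8 is now a terminal methylene end with its two hydrogens. C6 is no longer a stereocentre: it bears one hydrogen and the methoxymethyl group, which stands cis to C5 across the new double bond. No hydrogen changes its atom, and no bond of the methoxymethyl group changes.

Counted from the reactant at its lowest located minimum; in this class one molecule passes through the saddle point; all at B3LYP-D3(BJ)/def2-SVP in the gas phase, the geometries and harmonic frequencies too. Added here is the change in zero-point energy, the energy that a molecule's vibrations keep even at absolute zero. A correction of -2.5 kcal/mol leads from 45.7 kcal/mol in electronic energy to 43.2 kcal/mol with zero-point energy. 491 reactions counted for the class: a median correction of -2.5 kcal/mol, four in five between -2.8 kcal/mol and -2.1 kcal/mol. What to try on a further reaction of the class: take off 2.5 kcal/mol, allow a margin of 0.4 kcal/mol; at least four cases in five stayed inside that. Here: 45.7 kcal/mol less 2.5 kcal/mol leaves 43.2 kcal/mol, against 43.2 kcal/mol computed: 0.0 kcal/mol apart, inside the margin.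

How often such an estimate holds was counted on some computed cases of the class; for further cases it may hold less often.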